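Question: for the step `c1ccc([C:1](=[O:6])[N-:8][N+:2]#[C:9]c2ccncc2)cc1>>c1ccc(-[c:1]2[o:6][c:9](-c3ccncc3)[n:2][n:8]2)cc1`, what is each molecule, which bonds are new on the product side, and which are gone?

On the reactant side, a phenyl ring sits on C1, and a pyridine ring, joined through the carbon opposite its nitrogen, sits on C9. O6 is the oxygen of the carbonyl group at C1, and this benzoyl group stands on N8.

As drawn, from left to right, this step is a ring closure of an N-acyl nitrile imine to a 1,3,4-oxadiazole.

The reactant is one open-chain molecule, neutral overall, with two formal charges: minus on N8 and plus on N2. The chain runs O6, C1, N8, N2, C9, with a double bond at its oxygen end and a triple bond at its carbon end. The product is one molecule with no formal charge, built on a five-membered ring of one oxygen, two carbons and two nitrogens.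

The two ends of the chain join, so the ring closes: C9-O6 forms, and it is the one new bond of the step. No bond is gone outright. O6 has one neighbour in the reactant and two in the product, while C9 has two and then three. In a Kekulé drawing of the product, C1-O6 drops to a single bond and N8-C1 rises to a double bond. C9-N2, drawn triple in the reactant, is a double bond in that same drawing.

The level is B3LYP-D3(BJ)/def2-SVP in the gas phase, for geometries and harmonic frequencies too; the class is one in which one molecule becomes another; both reaction energies are taken between the reactant and the product, each at its lowest located minimum, the reactant side's energy being taken off the product side's.

This step has an electronic reaction energy of -32.9 kcal/mol; with zero-point energy it stands at -31.3 kcal/mol: a correction of +1.6 kcal/mol.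

With the count of molecules unchanged no vibration is won from free motion or lost to it; each vibration holds zero-point energy even at absolute zero, and the correction comes from how stiff the vibrations are on either side.

For the 14,077 computed steps of whatever class in which one molecule becomes another, the largest with 26 non-hydrogen atoms, around a median of 0.0 kcal/mol, four in five of the corrections lie from -0.9 kcal/mol to +1.8 kcal/mol; for a step whose class is not counted, that gives: the electronic reaction energy as it stands, margin 1.8 kcal/mol.

For the 134 steps counted in this class alone the correction has a median of +1.6 kcal/mol and spans +1.5 kcal/mol to +1.9 kcal/mol in four cases of five; this step's own correction lies inside that range.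

On a further step of the class the estimate of the reaction energy with zero-point energy is its electronic reaction energy plus 1.6 kcal/mol, give or take 0.3 kcal/mol, as far as that range reaches from the median; what the margin covers is the correction's spread, not the error of a reaction energy.

Worked on this step, the rule by the count of molecules keeps -32.9 kcal/mol; computed: -31.3 kcal/mol; 1.6 kcal/mol apart, inside the count's margin of 1.8 kcal/mol.

The class's rule on this step: -32.9 kcal/mol plus 1.6 kcal/mol gives -31.3 kcal/mol, which is the computed value to the tenth; the nearer estimate is the class's. B3LYP-D3(BJ)/def2-SVP puts this step's electronic reaction energy too high: on the same geometries ωB97M-V/def2-TZVP gives -42.0 kcal/mol.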